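Which bonds change in `[Au+:7]<-1(<-[C:3](C)#[C:6]1c1c(c(cc(c1)-c1csc([nH]1)=O)S(=O)(=[O:4])NC1CCCC1)[NH2:1])<-[C:5]1N(C(=C(N1C)C)C)C>>[Au:7](<-[C:5]1N(C)C(=C(N1C)C)C)[C:6]1c2cc(-c3csc(=O)[nH]3)cc(S(NC3CCCC3)(=[O:4])=O)c2[NH2+:1][C:3]=1C`? As the drawing has it, C3-N1 forms, and Au7-C3 breaks. What happens here is the closure of a five-membered ring by a neighbouring heteroatom on a gold-bound alkyne. The ligands on Au7 at the start include a tetramethyl imidazolylidene carbene. Au7 also holds the alkyne C3-C6 side-on, with a methyl group on C3 and a benzene ring on C6. That ring carries N1 as an amine on the next carbon, then a cyclopentyl sulfonamide that includes O4, and a thiazolone ring further round. The neural network potential OrbMol v2 yielded both energies and geometries. The whole is a cation with one charge, computed without a counterion.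

The forecaster was given the drawing, the kind of step, the method and a note on the starting form, but no number. The forecaster took the carbene as a strong electron donor, which left the gold fragment a moderate activator of the alkyne while steadying the bond growing between Au7 and C6. It judged N1 a poor nucleophile, its lone pair delocalised into the ring and drained further by the sulfonyl group and the heteroaryl substituent. It also judged the geometry awkward, for the rigid aryl-alkyne unit had to bend strongly to bring N1 onto C3, though it reasoned that the methyl group on C3 helped carry positive charge there. It pictured gold slipping from side-on toward C6 as the step ran. The forecaster mistook the new ring for aromatic, which it becomes only once N1 loses a proton, but reasoned that with N1 protonated and no base present the product was a strained, acidic ammonium, with only partial relief from a hydrogen bond between O4 and H1. From this it foresaw a mildly uphill step with a moderate barrier and a fairly late saddle point, gold already sitting mostly on C6.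

Take the energies first. OrbMol v2 was fitted to ωB97M-V/def2-TZVPD; a small network taught at this level on like steps corrected the electronic energies. Zero-point energy is left out of the electronic energies. Counting starts at the first minimum, with gas-phase electronic energy. The calculation yields a 17.1 kcal/mol barrier. One starting conformer lies behind the barrier. The guess of 19.0 kcal/mol for the barrier came out 1.9 kcal/mol too high. The step ends 6.5 kcal/mol below its start. The guess for end minus start, 7.0 kcal/mol, lay 13.5 kcal/mol too high.

Now return to the bonds you asked about. C3-N1 is 2.34 Å at the saddle and 1.51 Å after the step. The guess for C3-N1 in the transition structure, 1.90 Å, lay 0.44 Å too short. Before the step Au7-C3 is 2.27 Å, at the saddle point 2.66 Å, after the step 3.05 Å. For Au7-C3 at the saddle point the guess stood at 2.72 Å, 0.06 Å too long.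

Around the metal, the remaining distances and angles run like this. Before the step Au7-C6 is 2.28 Å, at the saddle point 2.09 Å, after the step 2.05 Å. At the saddle point C6-C3 reads 1.26 Å; it is 1.23 Å before the step and 1.34 Å after the step. The angle Au7-C6-C3 is 74° before the step, 103° in the transition structure and 127° after the step. Au7-C5 is 2.03 Å before the step, 2.04 Å in the transition structure and 2.05 Å after the step. The angle C5-Au7-C6 runs from 176° in the transition structure to 180° after the step. Finally, before the step H1···O4 is 2.0 Å, at the saddle point 2.2 Å, after the step 2.2 Å. The other steps of the cycle were not calculated.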